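Bonds to make and break, by atom label, in this step: `[CH2:9]=[CH2:3].O=[CH:4]O>>O=[C:4](O)[CH2:3][CH3:9]`. What changes in this step is this: a carbon-carbon bond forms, a carbon-hydrogen bond forms, a carbon-hydrogen bond breaks and a carbon-carbon double bond becomes a single bond; the class of this step holds steps that start from two molecules, taken from a public data set and computed anew, that share one pattern of such changes with it. The class takes in which changing bonds share an atom and leaves out all else in a structure; in size the members go up to 10 non-hydrogen atoms.

Note to self, reading the drawing. Two molecules go in. The first, `[CH2:9]=[CH2:3]`, is ethene: two carbons, C3 and C9, joined by the double bond, each carrying two hydrogens and nothing else. Neither carbon has a substituent, so the two ends differ by label alone. The second, `O=[CH:4]O`, is formic acid: one carbon, C4, bearing the hydrogen H4 and two oxygens, one doubly bonded and the other a hydroxyl group. H4 and C4 part company: the C4-H4 bond breaks. Each then goes to one end of the double bond: the C9-H4 bond forms at C9, and the C3-C4 bond forms at C3. C3-C9 drops to a single bond. At the saddle point the reacting atoms form a ring of four atoms: C4, H4, C9 and C3. The product, `[CH3:9][CH2:3][C:4](=O)O`, is propanoic acid, with a new chain of three carbons: C4 now bears C3 beside its two oxygens, C3 is a methylene carbon between C4 and C9, and C9 is a methyl end holding the former H4.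

On geometries from B3LYP-D3(BJ)/def2-SVP throughout: electronic energies in the gas phase, with barriers from the separated molecules. 73.9 kcal/mol at M06-2X/def2-TZVP, 75.1 kcal/mol at ωB97M-V/def2-TZVP: this step's barrier moves by +1.2 kcal/mol between the two. The class's own record, 86 steps computed alike: a median move of -0.3 kcal/mol, eight of ten from -1.8 kcal/mol to +0.8 kcal/mol: this step lies over the upper end of that span. A small median move, -0.3 kcal/mol: the allowance is what to mind; the barrier at ωB97M-V/def2-TZVP of a next step computed alike is estimated by its barrier at M06-2X/def2-TZVP with the class's median added, give or take 1.5 kcal/mol: in the class itself that held for eight of ten or more of the steps. Taken as it is, this step's barrier at M06-2X/def2-TZVP misses the one at ωB97M-V/def2-TZVP by 1.2 kcal/mol; the sum with the median, 73.6 kcal/mol, is 1.5 kcal/mol off, within the allowance; for this one step adding the median widens the miss; that allowance is the span's longer side from the median: a step can lie beyond the end nearer the median and within the allowance. This step is itself among the 86 steps counted.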